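Which bonds are new and which are gone in the step `Fc1c(F)c(F)c([C:9]#[N+:2][CH2-:7])c(F)c1F.Fc1cc(F)cc([C:6]#[N:3])c1>>Fc1cc(F)cc([C:6]2=[N:3][CH2:7][N:2]=[C:9]2c2c(F)c(F)c(F)c(F)c2F)c1`, and what stands at its reacting atoms? In the ylide a pentafluorophenyl ring stands on C9, and in the nitrile a difluorophenyl ring, its two fluorines meta to the cyano group, stands on C6. C7 is a methylene end with the formal negative charge, N2 bears the formal positive charge, and N3 is the uncharged cyano nitrogen. The step drawn here, read from left to right, is a 1,3-dipolar cycloaddition of a nitrile ylide to a cyano group. The ylide reacts through its two ends, C9 and C7, and the nitrile through C6 and N3. Two bonds form: C9-C6 joins the two carbons that bear the aryl rings, and C7-N3 joins the methylene carbon to the cyano nitrogen. The product is a single molecule with a five-membered ring of three carbons and two nitrogens. Neither reactant loses a connection between two atoms; what is gone is one bond of each triple bond. C6-N3, a triple bond in the nitrile, is a double bond in the product, and the carbon-nitrogen triple bond at C9 is a double bond there as well. The product carries no formal charge, the positive charge on N2 and the negative charge on C7 being gone. C7 is the one saturated carbon of the new ring, and it stands between the ring nitrogens N2 and N3. Throughout this class two molecules become one; the geometries, the harmonic frequencies and the energies all come from one level, B3LYP-D3(BJ)/def2-SVP in the gas phase; each reaction energy is the difference between the separate, relaxed molecules of the two sides: what the product side has, less what the reactant side has. This step has an electronic reaction energy of -62.0 kcal/mol; with zero-point energy it stands at -57.1 kcal/mol: a correction of +4.9 kcal/mol. Zero-point energy is what vibrations hold even at absolute zero, and the correction is its change from the reactant side to the product side; where two molecules join, part of their translation and rotation turns into new vibrations, which add to the product side's zero-point energy. For the 30,156 computed steps of whatever class in which two molecules become one, the largest with 28 non-hydrogen atoms, the correction has a median of +4.5 kcal/mol, and four in five lie between +3.4 kcal/mol and +5.6 kcal/mol; so the rule by the count of molecules reads, for a step of no known class: its electronic reaction energy plus 4.5 kcal/mol, with 1.1 kcal/mol as the margin. That margin comes from the classes counted, most of them cycloadditions, and holds less often outside them. Among 54 counted steps of this class the median correction is +5.3 kcal/mol; +5.0 kcal/mol to +5.9 kcal/mol holds four in five; this step lies under that range. To estimate the reaction energy with zero-point energy of a further step of this class, add 5.3 kcal/mol to its electronic reaction energy and allow a margin of 0.6 kcal/mol, that range's farthest reach from its median, which covers at least four in five of the counted steps; it is the correction's spread that the margin measures: how accurate the reaction energy is at this level is another matter. The rule by the count of molecules, worked on this step, gives -57.5 kcal/mol where the calculation has -57.1 kcal/mol: 0.4 kcal/mol apart, inside that rule's margin of 1.1 kcal/mol. By the class's median, -62.0 kcal/mol plus 5.3 kcal/mol, the estimate for this step is -56.7 kcal/mol: a gap of 0.4 kcal/mol to the computed -57.1 kcal/mol, inside the class's margin of 0.6 kcal/mol; the two estimates are equally close; since the class's margin is the longer side of the class's range, a step beyond the end nearer the median can still lie inside that margin.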